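`C[O:5][C:7](/[N:9]=[N:1]\O)=[CH2:3]>>C[O:5][CH2:3][C-:7]=[N+:9]=[N:1]O`

On the reactant side a terminal methylene group is joined by a double bond to a carbon that carries a methoxy group and a diazene unit ending in a hydroxyl group. In the step the methoxy oxygen changes its place from one alkene carbon to the other: C3-O5 forms and C7-O5 breaks. The product is drawn with a carbanion next to a cationic nitrogen.

The IAO charges on the labelled atoms, at B3LYP-D3(BJ)/def2-SVP, in e, each at the reactant end of the path, at the transition state and at the product end: N9 -0.14, -0.09, 0.11; C7 0.26, 0.04, -0.07; O5 -0.33, -0.22, -0.38; C3 -0.34, -0.06, -0.05; N1 0.06, -0.07, -0.08.

O5 is the methoxy oxygen, bonded to its methyl group throughout; O5 is more positive at the transition state than at either end of the path: by 0.11 e than at the reactant end, by 0.16 e than at the product end.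

C7 is the carbon that holds the diazene nitrogen and is drawn as the carbanion in the product; among the labelled atoms C7 has become more negative by 0.22 e on the way to the transition state, more than any other.

C3 is the terminal methylene carbon of the alkene, and among the labelled atoms C3 has become more positive by 0.28 e on the way to the transition state, more than any other.

Once more in the order reactant end of the path, transition state, product end, the bonds that change have these Wiberg orders (IAO basis, at B3LYP-D3(BJ)/def2-SVP): C3-O5 0.10, 0.62, 0.97; C7-O5 1.05, 0.77, 0.05; C7-N9 1.02, 1.46, 2.04; N1-N9 1.89, 1.66, 1.58; C7-C3 1.79, 1.17, 1.03.

The two bonds to the methoxy oxygen close a ring of three atoms with the bond between the alkene carbons at the transition state, and of the bonds that form or break, C3-O5, which forms, has come furthest at the transition state, 60% of its change in bond order, and C7-O5, which breaks, least, 28%.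

Added up over the changing bonds that end at one atom, the Wiberg orders at the reactant end of the path, at the transition state and at the product end come to: O5 (C3-O5 and C7-O5): 1.15, 1.39, 1.02, highest at the transition state; C7 (C7-O5, C7-N9 and C7-C3): 3.86, 3.40, 3.12, at the transition state neither lowest nor highest by as much as 0.10; C3 (C3-O5 and C7-C3): 1.89, 1.79, 2.00, lowest at the transition state.

Where a labelled nitrogen or oxygen atom with two or more changing bonds is more positive at the transition state than at either end of the path, the sum of these bonds' orders is highest at the transition state, by 0.10 or more against both ends, in 97 of every 100 such atoms in the steps computed for this set as this one was, neither highest nor lowest by that much in 2, and lowest in 1; O5 belongs to the 97 with the highest sum at the transition state.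

For the passage of the methoxy group from C7 to C3 the calculation gives a barrier in electronic energy above the minimum at the reactant end of the path at ωB97M-V/def2-TZVP//B3LYP-D3(BJ)/def2-SVP in the gas phase that comes to 85.3 kcal/mol.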